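Two carbon-carbon bonds have to be made when `C/[N+:3]([CH2-:5])=[CH:4]/c1ccc(F)cc1` meets `C[C:9]#[CH:7]`. C4 and C5 are the two carbon ends of the molecule with the formal charges, joined through N3, and C7 and C9 are the two carbons of the triple bond in the other molecule. C4 must bond to one of C7 and C9, and C5 to the other. No bond breaks outright. C4-N3 drops to a single bond, and C7-C9 goes from a triple bond to a double bond, which stands in the ring of the product.

Which end goes to which carbon? The drawn structures leave two ways to pair them. C4 carries the fluorophenyl ring and C5 is a methylene end, while C9 carries the methyl group and C7 carries a hydrogen. On the substituted carbon at substituted carbon path, C4-C9 and C5-C7 form, and the product is `C[C:9]1=[CH:7][CH2:5][N:3](C)[C@H:4]1c1ccc(F)cc1`. On the substituted carbon at unsubstituted carbon path, C4-C7 and C5-C9 form, and the product is `C[C:9]1=[CH:7][C@H:4](c2ccc(F)cc2)[N:3](C)[CH2:5]1`. Each product holds a ring of five atoms: N3, C4, C5, C7 and C9. In the one, C9 is bonded directly to C4; in the other, C7 stands between them.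

That fork leaves several things open. How far have the new bonds come at each transition state? How high is each barrier, and do the two stand apart? Where do the two transition states differ?

The shape comes from the drawing of the ends: on either path the reacting atoms form a ring of five atoms at the transition state. For the measures used from here on, the charges are IAO charges and the bond orders are of Wiberg's kind, in the IAO basis, at B3LYP-D3(BJ)/def2-SVP. How far along the path does each transition state lie? The transition state is early in both paths.

Each pairing can now be taken on its own. Take C4 with C9: C4-C9 has made 18% of its change in bond order at the transition state of the substituted carbon at substituted carbon path, and C5-C7 has made 26% of its change in bond order. Now take C4 with C7: C4-C7 has made 21% of its change in bond order at the transition state of the substituted carbon at unsubstituted carbon path, and C5-C9 has made 23% of its change in bond order. On this path, do the two new bonds stand level? At the transition state of the substituted carbon at unsubstituted carbon path, C5-C9 and C4-C7 are about equally far along.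

The heights are the next question, and one convention covers them: unless something else is named, barriers are counted from the separated molecules and given in electronic energy, in the gas phase, at ωB97M-V/def2-TZVP//B3LYP-D3(BJ)/def2-SVP. Both paths set out from the same two molecules. How high does each one reach? The barrier in electronic energy above the separated molecules at ωB97M-V/def2-TZVP//B3LYP-D3(BJ)/def2-SVP in the gas phase on the substituted carbon at unsubstituted carbon path, 3.9 kcal/mol, and that on the substituted carbon at substituted carbon path, 3.9 kcal/mol, are about the same.

Is there any gap to speak of? The barrier in electronic energy above the separated molecules at ωB97M-V/def2-TZVP//B3LYP-D3(BJ)/def2-SVP in the gas phase of the substituted carbon at substituted carbon path and that of the substituted carbon at unsubstituted carbon path lie 0.0 kcal/mol apart, which counts as about the same. As for a choice between the two pairings, the substituted carbon at substituted carbon path and the substituted carbon at unsubstituted carbon path lie too close to name a winner.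

What, then, sets the two transition states apart in their charges? Start at C4, the carbon with the fluorophenyl ring: the charge on C4 at the transition state of the substituted carbon at unsubstituted carbon path, -0.13 e, and that at the transition state of the substituted carbon at substituted carbon path, -0.14 e, are about the same. The methylene end C5 is the next atom to look at: the charge on C5 at the transition state of the substituted carbon at unsubstituted carbon path, -0.28 e, is more negative than that at the transition state of the substituted carbon at substituted carbon path, -0.25 e.

The two carbons of the triple bond meet different partners on the two paths, and each path can be read in turn. The calculation has a charge of -0.05 e on C9 at the transition state of the substituted carbon at substituted carbon path and a charge of -0.26 e on C7. The rival structure holds a charge of -0.06 e on C9 at the transition state of the substituted carbon at unsubstituted carbon path and a charge of -0.27 e on C7.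

The two rings differ in where the methyl group stands, and that leaves the products to compare. Do they differ in energy? The reaction energy in electronic energy between the separate, relaxed molecules of the two sides at ωB97M-V/def2-TZVP//B3LYP-D3(BJ)/def2-SVP in the gas phase on the substituted carbon at unsubstituted carbon path, -85.0 kcal/mol, and that on the substituted carbon at substituted carbon path, -85.7 kcal/mol, are about the same.

And the barriers at the level of the optimised geometries? The barrier in electronic energy above the separated molecules at B3LYP-D3(BJ)/def2-SVP in the gas phase on the substituted carbon at unsubstituted carbon path, 2.2 kcal/mol, and that on the substituted carbon at substituted carbon path, 1.2 kcal/mol, are about the same.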